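`[CH3:5][OH:4].CC(C)OC[C:9](C)=[O:6]>>[CH2:5]=[O:4].CC(C)OC[C@H:9](C)[OH:6]`

`[CH3:5][OH:4].CCCC[C:9](C)=[O:6]>>[CH2:5]=[O:4].CCCC[C@H:9](C)[OH:6]`

Each of the two reactions drawn here, read from left to right, is an uncatalysed transfer of two hydrogens from an alcohol to a carbonyl group.

The single change between the two structures lies in the ketone: the isopropoxy member carries an isopropoxy group where the propyl member carries a propyl group. In each ketone the carbonyl carbon C9 bears a methyl group and a methylene carbon, and the changed group sits on that methylene carbon. The atom through which the group is attached, oxygen in the isopropoxy member and carbon in the propyl member, lies two bonds from C9, and no atom of the group gains or loses a bond. The alcohol in both members is methanol, whose carbon C5 bears H5 and whose oxygen O4 bears H4. The reacting atoms are the same in both members: H5-C9 and H4-O6 form, while H5-C5 and O4-H4 break. C5-O4 rises to a double bond, and C9-O6 drops to a single bond. One product in both members is formaldehyde. The other is a secondary alcohol in which C9, a stereocentre as drawn, bears the former H5 and the hydroxyl oxygen O6, and O6 bears the former H4. The isopropoxy or propyl group keeps its place on the methylene carbon.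

A gap is called only where it is larger than 1.0 kcal/mol; each structure is the one optimised at B3LYP-D3(BJ)/def2-SVP, whatever the level of its energy; both members' barriers are counted from the separated molecules; the barriers are given in electronic energy, in the gas phase. At B3LYP-D3(BJ)/def2-SVP, the isopropoxy member has a barrier of 22.0 kcal/mol and the propyl member one of 24.4 kcal/mol; the isopropoxy member's is the lower by 2.4 kcal/mol. At B3LYP-D3(BJ)/def2-TZVP one finds a barrier of 27.5 kcal/mol for the isopropoxy member and of 29.3 kcal/mol for the propyl member, a gap of 1.8 kcal/mol with the isopropoxy member as the lower. The change from B3LYP-D3(BJ)/def2-SVP to B3LYP-D3(BJ)/def2-TZVP moves the isopropoxy member's barrier by +5.5 kcal/mol and the propyl member's by +4.9 kcal/mol: the gap (the propyl member's barrier less the isopropoxy member's) goes from +2.4 kcal/mol to +1.8 kcal/mol and so moves by 0.6 kcal/mol. With 250 pairs of 226 reactions of this class counted, a barrier's move has a median size of 5.5 kcal/mol, a gap's move one of 0.4 kcal/mol, and eight of ten gaps move by no more than 0.8 kcal/mol; among the 136 pairs with a called gap at B3LYP-D3(BJ)/def2-SVP the order is the same at B3LYP-D3(BJ)/def2-TZVP for 104, the other way round for none and too close to call for 32; this pair is among those counted. If a further pair of this class is in question, the gap at B3LYP-D3(BJ)/def2-TZVP is usually found within 0.8 kcal/mol of the gap at B3LYP-D3(BJ)/def2-SVP; the barriers themselves move at least twice as far: 5.5 kcal/mol in the median against 0.4 kcal/mol; the 0.8 kcal/mol comes from the spread of the gaps' moves and says nothing of the error of either level. For this pair the gap's move is 0.6 kcal/mol: within the 0.8 kcal/mol that covers eight cases of ten; the isopropoxy member has the lower barrier at B3LYP-D3(BJ)/def2-SVP and at B3LYP-D3(BJ)/def2-TZVP alike: the order holds.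

How often such an estimate holds was counted on some computed cases of the class; for further cases it may hold less often.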